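Let us start with what the forecaster had on the desk, and what it lacked. It had the drawn structures, the list of bonds that change, and the method to be used. It had no energy, no length and no bond order from the calculation. You are now in the same position, so look at the reactant `C1CC[C:7]2(C1)[O:3][O:1][O:2][CH2:6]2` with me.

What do you see? A five-membered ring that holds three oxygen atoms in a row, O3, O1 and O2, and two carbon atoms, C6 and C7. C7 is a spiro atom: it also belongs to a cyclopentane ring. C6 is a plain methylene group. On the product side stand two molecules, `[O+:2]([O-:1])=[CH2:6]` and `C1CC[C:7](=[O:3])C1`. Two ring bonds are gone there: C6-C7 breaks, and O1-O3 breaks. C7 keeps O3, and O3-C7 rises to a double bond. C6 keeps O2 and, through it, O1, and C6-O2 rises to a double bond.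

How did the forecaster get from there to numbers? The forecaster reasoned that the oxygen-oxygen bond should be weak and should lengthen readily. It thought the carbon-carbon bond would let go only once the pi systems of the two fragments were set up. From this it expected a saddle point with both bonds stretched, and it expected the carbon-carbon bond to be the more stretched of the two. The forecaster judged that the reaction would be close to thermoneutral or mildly exothermic, so the transition state should be central. On the barrier, the forecaster argued that a weak peroxide bond and the opening of the small ring should make the step fairly easy.

Now to the optimised structures. Where do the two bonds start? The ring begins with C6-C7 at 1.56 Å at the reactant end of the path and O1-O3 at 1.44 Å. Take the carbon-carbon bond at the saddle point: there you find C6-C7 at 1.90 Å at the transition state. On that distance, the forecast of 2.20 Å for C6-C7 came out 0.30 Å too long. And the peroxide bond? The same geometry has O1-O3 at 2.11 Å. The forecast of 2.00 Å for O1-O3 came out 0.11 Å too short, which counts as a hit. But the guess that the carbon-carbon bond would be the more stretched of the two does not hold: O1-O3 has stretched further.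

Lengths are one way to look at a bond; bond orders are another. A word on definitions before you read them: the bond orders are of Wiberg's kind, in the IAO basis and the charges are IAO charges, at B3LYP-D3(BJ)/def2-SVP. For the two bonds that break, the bond order of O1-O3 at the transition state, 0.34, is smaller than that of C6-C7, 0.51. Counted as a share of each bond's own change, C6-C7 stands at 47% of its change in bond order at the transition state, and O1-O3 stands at 65% of its change in bond order. The two bonds that gain double-bond character also show in this analysis, as C6-O2 with a bond order of 1.20 and O3-C7 with a bond order of 1.46. How evenly do the changes run? The analysis assigns a synchronicity of 0.83 at the transition state, and along the path the bonds change in one stage. Over both breaking bonds, the two breaking bonds have made 56% of their change in bond order on average at the transition state. As to where the saddle point lies between the two ends, the blind forecast that the transition state would be central holds: the transition state is central.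

What remains is the height of the climb. You need the convention for that: unless something else is named, an energy here is an electronic energy at ωB97M-V/def2-TZVP on geometries from B3LYP-D3(BJ)/def2-SVP in the gas phase, and a barrier is counted from the reactant at its lowest located minimum. The balance between the two sides comes out as a 4.7 kcal/mol reaction energy in electronic energy between the separate, relaxed molecules of the two sides at ωB97M-V/def2-TZVP//B3LYP-D3(BJ)/def2-SVP in the gas phase. For the climb itself the calculation gives a barrier of 29.2 kcal/mol in electronic energy above the reactant at its lowest located minimum at ωB97M-V/def2-TZVP//B3LYP-D3(BJ)/def2-SVP in the gas phase. Against this value, the blind forecast of 16.0 kcal/mol for the barrier in electronic energy above the reactant at its lowest located minimum at ωB97M-V/def2-TZVP//B3LYP-D3(BJ)/def2-SVP in the gas phase came out 13.2 kcal/mol too low. ωB97M-V/def2-TZVP puts the barriers of this class too high, and here B3LYP-D3(BJ)/def2-SVP happens to be the better guide: in the gas phase it gives this step an electronic barrier of 19.3 kcal/mol above the reactant at its lowest located minimum.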